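A: Start with the reactant as drawn, `C=[C:9]([NH:3]N)[CH2:4][C:1]#N`. C9 is the inner carbon of a terminal alkene. It bears the hydrazine nitrogen N3 on one side and the methylene carbon C4 on the other, and C4 carries the cyano carbon C1.

B: And the products?

A: `C=[C:9]=[CH2:4]` and `N#[C:1][NH:3]N`. The cyano group ends up on nitrogen: N3-C1 forms, C4-C1 breaks, N3-C9 breaks. C4-C9 rises to a double bond, and with the alkene already on C9 that gives the allene. The reacting atoms C1, C4, C9 and N3 form a ring of four atoms at the transition state.

B: What would one say from the structures alone?

A: A forecaster reasoned that the cyano group could leave C4 once electron density is pushed in from behind by the N3 lone pair through C9, a mistaken premise, since that lone pair feeds the terminal alkene carbon and not the saturated C4. It expected the loosening of C4-C1 to be the opening motion, and it expected the departing C1 to be caught by N3 only afterwards. The forecaster thought N3-C9 would give way once the cyano group had been handed over. That should make two stages hidden behind a single saddle.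

B: And the energy side of that reasoning?

A: The forecaster argued that a small cyclic arrangement with a bond to a nitrile carbon breaking should be costly, and that the loss of the conjugation of nitrogen with the alkene should add to the cost. It judged that the products would bring no clear gain. It therefore expected a transition state near the product side, where the cyano transfer would be close to done.

B: Then let us walk the path. Conventions before anything else.

A: On the energies, what follows is electronic energy at B3LYP-D3(BJ)/def2-SVP in the gas phase wherever nothing else is named, with each barrier counted from the minimum at the reactant end of the path. On the bonding measures, the charges are IAO charges and the bond orders are of Wiberg's kind, in the IAO basis.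

B: Where do the three bonds of the ring stand at the reactant end of the stretch?

A: 1% into the stretch of the path in which the bonds change, the electronic energy at B3LYP-D3(BJ)/def2-SVP in the gas phase stands at 25.9 kcal/mol above the minimum at the reactant end of the path; N3-C1 is 2.29 Å long (bond order 0.06), C4-C1 is 1.48 Å long (1.04), N3-C9 is 1.43 Å long (1.02).

B: Next I want the distance between N3 and C1 again, and the two old bonds, at the other end.

A: 98% into that stretch the energy stands at 64.0 kcal/mol; N3-C1 is 1.36 Å long (bond order 1.13), C4-C1 is 2.27 Å long (0.10), N3-C9 is 2.39 Å long (0.03).

B: Where between those two points is the saddle?

A: The calculation finds that the transition state lies at 69% of the stretch of the path in which the bonds change. The blind forecast that the transition state would be late holds: judged by how far the bond changes have come, the transition state is late.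

B: Now each bond by its own midpoint. The new bond?

A: N3-C1 reaches half of its change at 48% of the stretch of the path in which the bonds change.

B: And the bond from C4 to the cyano carbon?

A: C4-C1 reaches half of its change at 72% of that stretch. The sequence of these two: the blind forecast that C4-C1 would change before N3-C1 along the path does not hold: along the path C4-C1 lags behind N3-C1.

B: Is that also visible at the saddle itself?

A: Yes, N3-C1 is further along than C4-C1 at the transition state.

B: Does the path split into separate phases?

A: As to its shape, the blind forecast that the path would run in two stages does not hold: along the path the bonds change in one stage.

B: How high is the top?

A: The path's own summit amounts to an 88.0 kcal/mol barrier in electronic energy above the minimum at the reactant end of the path at B3LYP-D3(BJ)/def2-SVP in the gas phase. Single points on the same geometries yield a 93.6 kcal/mol barrier in electronic energy above the minimum at the reactant end of the path at ωB97M-V/def2-TZVP//B3LYP-D3(BJ)/def2-SVP in the gas phase.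

B: And the height set against what was said from the structures?

A: For the height, the blind forecast of 52.0 kcal/mol for the barrier in electronic energy above the minimum at the reactant end of the path at B3LYP-D3(BJ)/def2-SVP in the gas phase lies 36.0 kcal/mol under the calculated value.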